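`COC(=O)[C:4]1=[C:5](c2ccoc2)[N:7](C)[C:10](=[O:2])[C:8]1=[O:3]>>COC(=O)[C:4](/[C:5](c1ccoc1)=[N:7]/C)=[C:8]=[O:3].[C-:10]#[O+:2]`

`COC(=O)[C:4]1=[C:5](C(F)(F)F)[N:7](C)[C:10](=[O:2])[C:8]1=O>>COC(=O)[C:4](/[C:5](C(F)(F)F)=[N:7]/C)=[C:8]=O.[C-:10]#[O+:2]`

As drawn, from left to right, either reaction is a loss of carbon monoxide from a pyrrole-2,3-dione to an imidoylketene.

Same in both, the 3-furyl member and the trifluoromethyl member: a five-membered ring of C4, C5, N7, C10 and C8, so four carbons and one nitrogen. N7 carries a methyl group and C4 carries a methyl ester. C10 is a carbonyl carbon, double-bonded to O2, and C8, right beside it, is another carbonyl carbon. C4-C5 is drawn as the ring's double bond.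

Two bonds break, N7-C10 and C10-C8, and none forms. That takes C10 and O2 out of the ring and opens what remains into a chain. N7-C5 rises to a double bond, which makes an imine with the methyl group on N7. C4-C5 drops to a single bond. C8-C4 rises to a double bond, and C8 keeps its oxygen, which makes the ketene unit. C10-O2 rises to a triple bond, which makes carbon monoxide. The ester group stays on C4.

The one group that is changed sits on C5. In the 3-furyl member it is a furan ring, bound through a ring carbon one atom removed from the ring oxygen. In the trifluoromethyl member it is a carbon bearing three fluorines. C5 belongs to neither breaking bond, but it is bonded directly to N7, one end of N7-C10.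

Each member ends as two molecules: an imidoylketene with the group on its imine carbon C5, and carbon monoxide.

At 1.0 kcal/mol or less a gap counts as too close to call; either member's barrier starts from the reactant at its lowest located minimum; both kinds of energy rest on the geometries computed at B3LYP-D3(BJ)/def2-SVP, and the harmonic frequencies are computed there too; every barrier below is computed at B3LYP-D3(BJ)/def2-SVP in the gas phase; a free energy here means 298.15 K and an ideal gas at 1 atm for every molecule.

The barriers in electronic energy are 48.5 kcal/mol for the 3-furyl member and 43.3 kcal/mol for the trifluoromethyl member; between the two lies a gap of 5.2 kcal/mol, the trifluoromethyl member being the lower.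

In free energy the barrier is 43.5 kcal/mol for the 3-furyl member and 39.3 kcal/mol for the trifluoromethyl member; between the two lies a gap of 4.2 kcal/mol, the trifluoromethyl member being the lower.

With the change of the kind of energy the 3-furyl member's barrier moves by -5.0 kcal/mol and the trifluoromethyl member's by -4.0 kcal/mol; the gap, the trifluoromethyl member's barrier less the 3-furyl member's, goes from -5.2 kcal/mol to -4.2 kcal/mol: a move of 1.0 kcal/mol.

Taking the counted pairs of the class together, 202 pairs of 139 reactions, a barrier's move has a median size of 4.6 kcal/mol, a gap's move one of 0.3 kcal/mol, and eight of ten gaps move by no more than 0.8 kcal/mol; where the gap is called in electronic energy, in 139 pairs, the order holds in free energy in 133, turns in none and is too close to call in 6; the count holds this pair too.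

For a further pair of this class, the gap in free energy is estimated as the gap in electronic energy, plus or minus 0.8 kcal/mol in eight cases of ten; a single barrier is another matter: its median move, 4.6 kcal/mol, is at least twice the gap's, 0.3 kcal/mol; what is counted is how the change of the kind of energy carries through a pair, not the error of the harmonic treatment.

Here the gap moves by 1.0 kcal/mol and so lies beyond the 0.8 kcal/mol that eight of ten keep; the order of the two holds, with the trifluoromethyl member the lower in electronic energy as in free energy.

How often such an estimate holds was counted on some computed cases of the class; for further cases it may hold less often.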